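Groups first, as drawn in `O=[C:7]1[CH:5]=[C:9](C2CC2)[C@@H:4]1F>>O=[C:7]=[CH:5]/[C:9](C1CC1)=[CH:4]\F`: C4 carries a fluorine and a hydrogen, its ring neighbour C9 carries a cyclopropyl group, C5 carries a hydrogen, and C7 carries the carbonyl oxygen.

The step drawn here, read from left to right, is an electrocyclic ring opening of a cyclobutenone to a vinylketene.

The reactant `O=[C:7]1[CH:5]=[C:9](C2CC2)[C@@H:4]1F` is a four-membered ring holding one ketone carbon and one carbon-carbon double bond. C7-C4 breaks, and this one lost bond opens the ring. C7-C5 rises to a double bond, which leaves C7 doubly bonded on both sides. C5-C9 drops to a single bond. C9-C4 rises to a double bond. The product `O=[C:7]=[CH:5]/[C:9](=[CH:4]\F)C1CC1` is an open chain, with the ketene unit at one end and the fluorinated carbon C4 at the other.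

Every structure stays as optimised in the gas phase; a solvent model changes the energy alone; the barriers told here are electronic energies, all at B3LYP-D3(BJ)/def2-SVP; each barrier stands above the reactant at its lowest located minimum.

This step's barrier is 33.7 kcal/mol in the gas phase and 34.7 kcal/mol in a conductor-like polarizable continuum model of toluene: a change of +1.0 kcal/mol.

With 919 steps of this class counted, the median of the shifts is +0.8 kcal/mol, and +0.3 kcal/mol to +1.1 kcal/mol is the span of eight in ten; this step is one of the counted; it lies within that span.

With a further step of the class in view, the barrier in the gas phase plus 0.8 kcal/mol serves as the estimate of the one in the conductor-like model of toluene, plus or minus 0.5 kcal/mol, the span's greatest distance from the median; that margin is on the change of medium alone; the margin of this class is larger than half of its median shift (0.5 kcal/mol against 0.8 kcal/mol): in eight of ten counted steps the barrier shifts the same way, by +0.3 kcal/mol at one end and +1.1 kcal/mol at the other.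

With this step's own numbers the rule reads 33.7 kcal/mol plus 0.8 kcal/mol, or 34.5 kcal/mol, beside 34.7 kcal/mol computed in the conductor-like model of toluene; the gap, 0.2 kcal/mol, lies inside the margin; had nothing been added, 1.0 kcal/mol would lie between the two.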